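How high is the barrier for the step drawn below, and how long are the bonds of its two shifting hydrogens at the saddle point?

Let us begin with the drawn structures: `n1(c(c2c(cc(Cl)cc2)[nH:7][c:6]1=[O:5])=O)OCC(=O)OCC.[OH2:4]>>c1c2[n:7][c:6](n(c(=O)c2ccc1Cl)OCC(=O)OCC)[OH:5].[OH2:4]`. Look at the left side. The substrate has a ring in which N7 carries H7, and N7 is bonded to C6, which carries the carbonyl oxygen O5. The other ring nitrogen, also bonded to C6, carries an oxygen, and that oxygen carries a methylene group with an ethyl ester. A chlorine stands on the fused benzene ring. The second reactant is the water, whose O4 bears H4. On the right, O5 carries the former H4, N7 carries no hydrogen, and the water carries the former H7 on O4. So O5-H4 and H7-O4 form, while N7-H7 and H4-O4 break. What happens here is a proton shift from a nitrogen to the oxygen of the carbonyl group beside it, with water carrying the proton.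

Now look at a forecast made from the drawings alone. The forecaster was given the structures, the bonds that change, the method and the questions, and no number. The forecaster pictured the water as a relay in a cyclic arrangement across N7, C6 and O5. It expected the product to be less stable than the reactants, because the strong carbonyl would be given up for a hydroxy imine. It judged that the barrier should lie above the energy of the product, since nothing in the gas phase would stabilise charge separation. The forecaster thought that the substituents would make the N7 proton more acidic and O5 less basic, and it thought these effects would largely offset one another.

Since the step should be uphill, the forecaster expected a somewhat late transition state with both protons near the middle of their transfers. It reasoned that an acidic N7 proton and a weakly basic carbonyl would favour a hydronium-like water paired with a developing amide-type anion. It expected H7 to lie close to O4, and it thought H4 would be stretched away from O4 without having left it.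

Now for the numbers. The coordinates and energies were obtained with OrbMol v2, which is a neural network potential. The potential imitates ωB97M-V with def2-TZVPD. A small network taught on like steps at the potential's target DFT level corrected each electronic energy. Barriers count from the complex of both partners, as gas-phase electronic energy.

How high is the climb? The computation yields a barrier that comes to 19.9 kcal/mol. The blind guess of 21.0 kcal/mol for the barrier ended up 1.1 kcal/mol too high. Next comes a 9.6 kcal/mol reaction energy from one end of the path to the other, with the products together as one complex. One conformer and arrangement of the partners was followed, and a lower one may exist.

Let us turn to the bonds, with a word on terms: the Wiberg bond orders are those of GFN2-xTB. Around C6 the computed structure has C6-N7 with a bond order of 1.35 at the saddle and C6-O5 with a bond order of 1.37. For the two bonds to N7 and O5 there are N7-H7 with a bond order of 0.35 and O5-H4 with a bond order of 0.38. On O4 stand H7-O4 with a bond order of 0.52 and H4-O4 with a bond order of 0.46.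

Distances come next, and for scale the reactant side has N7-H7 of length 1.02 Å at the reactant end and H4-O4 at 0.97 Å at the reactant end of the path. The product side has O5-H4 measuring 0.99 Å at the product end of the path and H7-O4 at 0.98 Å at the product end of the path. Around the shifting hydrogens the computed structure gives N7-H7 of length 1.34 Å in the transition state and O5-H4 at 1.24 Å in the transition state. The bond from H7 to the water's oxygen appears as H7-O4 at 1.17 Å at the transition state. The forecast of 1.17 Å for H7-O4 came out right to the printed digit. O5-H4 in the transition state, 1.24 Å, is longer than H7-O4, 1.17 Å. The remaining bond on O4 comes out as H4-O4 at 1.20 Å in the transition structure. The guess of 1.24 Å for H4-O4 lay 0.04 Å too long. Electronic energies contain no zero-point energy, and a hydrogen moves in this step.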